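`[F:5][C:8][F:9].CC(C)(c1ccccc1)[C:4]#[CH:3]>>CC(C)(c1ccccc1)[C:4]1=[CH:3][C:8]1([F:5])[F:9]`

`[F:5][C:8][F:9].CC(C)(C=O)[C:4]#[CH:3]>>CC(C)(C=O)[C:4]1=[CH:3][C:8]1([F:5])[F:9]`

The pair shown is made of two reactions of a single class: each time, from left to right as drawn, an addition of a singlet carbene to an alkyne (a cyclopropene forms).

The phenyl member and the formyl member start from the same carbene, C8 bearing F5 and F9, and in both it meets a terminal alkyne whose triple bond joins C3 and C4. C3 carries a hydrogen, and C4 carries a quaternary carbon with two methyl groups. On the right-hand side of each reaction stands a single molecule, a cyclopropene in which a ring of C3, C4 and C8 has closed. This side has two bonds that the left-hand side lacks, C8-C3 and C8-C4. C3-C4 is drawn as a triple bond on the left-hand side and as a double bond in the ring, and no bond is gone altogether. The one group that is changed is the remaining substituent on the quaternary carbon: a phenyl group in the phenyl member, a formyl group in the formyl member. On both sides of each reaction this group stands on that quaternary carbon, which is bonded to C4. The group is on no atom whose bonds change and next to none: the quaternary carbon lies between it and C4.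

Lower means more negative or less positive, and a lower member is named only where the two differ by more than 1.0 kcal/mol; right-hand side less left-hand side, taken between the separate, relaxed molecules of the two sides: that is either member's reaction energy; neither the level nor the medium changes: each number is a reaction energy at B3LYP-D3(BJ)/def2-SVP in the gas phase; structures are not part of the comparison: reactants and products are those of B3LYP-D3(BJ)/def2-SVP, and so are the harmonic frequencies; zero-point correction means adding, for each molecule, the energy that its harmonic vibrations keep at absolute zero. In electronic energy, -58.6 kcal/mol is computed as the reaction energy of the phenyl member, -56.9 kcal/mol as that of the formyl member, so that the phenyl member lies 1.7 kcal/mol lower. The reaction energies in the zero-point-corrected energy are -54.7 kcal/mol (the phenyl member) and -53.2 kcal/mol (the formyl member); the two differ by 1.5 kcal/mol, with the phenyl member the lower. The difference, the formyl member's reaction energy less the phenyl member's, is what a formal exchange would cost or give: the formyl member's reaction forwards together with the phenyl member's backwards. Between electronic energy and the zero-point-corrected energy the shifts in reaction energy are +3.9 kcal/mol for the phenyl member, +3.7 kcal/mol for the formyl member; the difference between the two changes by 0.2 kcal/mol, from +1.7 kcal/mol to +1.5 kcal/mol. In this class, where 249 pairs of 147 reactions are counted, this change of the kind of energy shifts a reaction energy by 3.7 kcal/mol and the difference within a pair by 0.1 kcal/mol, median sizes; in eight pairs out of ten the difference changes by at most 0.2 kcal/mol; of 101 pairs with a lower member in electronic energy, that member is still the lower in the zero-point-corrected energy in 96, the other one in none, and the call is too close in 5; this pair is one of the pairs counted for the class. In the case of one more pair from this class, take the difference as it stands in electronic energy and use that value in the zero-point-corrected energy: eight pairs out of ten stay within 0.2 kcal/mol; the lower member stays the lower in 96 of 101 pairs that can be ranked; for a single reaction energy the median shift is 3.7 kcal/mol: at least twice a difference's 0.1 kcal/mol; whether the harmonic treatment is right in itself, these counts do not say. Held against that rule, this pair's difference changes by 0.2 kcal/mol, within the rule's 0.2 kcal/mol; the ranking is the same both times: the phenyl member lies lower in electronic energy and in the zero-point-corrected energy.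

How often such an estimate holds was counted on some computed cases of the class; for further cases it may hold less often.

With the geometries unchanged, a better level, ωB97M-V/def2-TZVP, gives electronic reaction energies of -51.0 kcal/mol for the phenyl member and -50.2 kcal/mol for the formyl member.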